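How does exchanging the cyclopropyl group for a methoxymethyl group alter the barrier and the transition state of an addition to a cyano-substituted diene?

In the cyclopropyl member, `N#C[C:6]1=[CH:3]C[CH:9]=[CH:8]1.C[C:1](C1CC1)=[S:4]>>C[C@:1]1(C2CC2)[C@H:9]2C[C@H:3]([C:6](C#N)=[CH:8]2)[S:4]1`, two new bonds, C9-C1 and C3-S4, have to form, and no bond is drawn as breaking. C1-S4, C6-C3 and C9-C8 each drop to a single bond, and C8-C6 rises to a double bond. The methoxymethyl member, `N#C[C:6]1=[CH:3]C[CH:9]=[CH:8]1.COC[C:1](C)=[S:4]>>COC[C@:1]1(C)[C@@H:9]2C[C@@H:3]([C:6](C#N)=[CH:8]2)[S:4]1`, makes the same two bonds with the same diene, `N#C[C:6]1=[CH:3]C[CH:9]=[CH:8]1`. Its partner is `COC[C:1](C)=[S:4]`, where the cyclopropyl member has `C[C:1](=[S:4])C1CC1`. Both partners carry a methyl group on C1, and the second group on C1 is the one that varies. That group therefore stands directly on a reacting atom, at one end of the new bond C9-C1. How high is the barrier in each member? Which of the two new bonds responds to the exchange, and where does each step end?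

The setting, unless another is named: electronic energy, ωB97M-V/def2-TZVP//B3LYP-D3(BJ)/def2-SVP, the gas phase, with a barrier measured from the separated molecules. For the barrier, going from the methoxymethyl member to the cyclopropyl member raises the barrier in electronic energy above the separated molecules at ωB97M-V/def2-TZVP//B3LYP-D3(BJ)/def2-SVP in the gas phase by 1.8 kcal/mol, from 9.9 kcal/mol to 11.7 kcal/mol.

The transition states come next, and by bond order is meant the Wiberg bond order in the IAO basis, by charge the IAO charge, at B3LYP-D3(BJ)/def2-SVP. The bond at C1 is the natural place to begin. The optimised structures show lengths of 2.28 Å for C9-C1 and 2.43 Å for C3-S4 at the transition state of the cyclopropyl member, and lengths of 2.30 Å for C9-C1 and 2.48 Å for C3-S4 at the transition state of the methoxymethyl member. Across the pair, the two members are about the same in the C9-C1 distance, the charge on C9, the charge on C3 and the charge on S4, all at the transition state.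

S4 is drawn bonded to C1, one atom away from the varied group. The next question is how long C3-S4 is in each member. Here the calculation finds that C3-S4 at the transition state of the cyclopropyl member, 2.43 Å, is shorter than that bond at the transition state of the methoxymethyl member, 2.48 Å. What sits on C1 itself, the atom that carries the group? On this atom, the charge on C1 at the transition state of the cyclopropyl member, -0.05 e, is more positive than that at the transition state of the methoxymethyl member, -0.08 e.

How evenly do the two new bonds come along? For one member the answer is that at the transition state of the methoxymethyl member, C3-S4 and C9-C1 are about equally far along. And where does the saddle point lie on the path as a whole? Here the transition state is early in both members.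

The step ends at `C[C@@]1(C2CC2)S[C@@H]2C[C@H]1C=C2C#N` for the cyclopropyl member and at `COC[C@@]1(C)S[C@H]2C[C@@H]1C=C2C#N` for the methoxymethyl member. Between these end points, the reaction energy in electronic energy between the separate, relaxed molecules of the two sides at ωB97M-V/def2-TZVP//B3LYP-D3(BJ)/def2-SVP in the gas phase for the cyclopropyl member, -25.1 kcal/mol, is higher than that for the methoxymethyl member, -30.8 kcal/mol.

Back at the barrier, the barrier in electronic energy above the separated molecules at B3LYP-D3(BJ)/def2-SVP in the gas phase for the methoxymethyl member, 3.7 kcal/mol, is lower than that for the cyclopropyl member, 6.3 kcal/mol.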